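`C1CC([C@H:2]([CH2:5][CH:3]=[CH2:1])[CH:4]=[CH2:9])C1`

A: The bonds change in a ring of six atoms, which at the saddle point is a boat: C1, C3, C5, C2, C4 and C9. The reaction as drawn runs `C1CC([C@H:2]([CH2:5][CH:3]=[CH2:1])[CH:4]=[CH2:9])C1>>C1CC(/[CH:2]=[CH:4]/[CH2:9][CH2:1][CH:3]=[CH2:5])C1`.

B: Read the reactant for me. What does C2 carry?

A: C2 carries one hydrogen and three carbon groups: a cyclobutyl group, a vinyl group made of C4 and C9, and an allyl group made of C5, C3 and C1.

B: And the chain through those atoms?

A: Walking from C1 to C9 passes C3, C5, C2 and C4. The two double bonds stand at the ends of that chain, and the saturated carbons C5 and C2 lie between them. That is the skeleton of a Cope rearrangement.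

B: Which sigma bonds are involved?

A: C5-C2 breaks. C1-C9 forms, between the two methylene ends of the chain.

B: What becomes of the double bonds?

A: C1-C3 drops to a single bond. C4-C9 drops to a single bond. C3-C5 rises to a double bond. C2-C4 rises to a double bond. All of this belongs to the same step.

B: So how does the product read?

A: It is again a chain of six carbons, in a new sequence: C2, C4, C9, C1, C3, C5. C5 and C2 were neighbours in the reactant and are now the two ends of the chain. C1 and C9 were the two ends and are now neighbours.

B: What happens to the stereocentre?

A: C2 is the one stereocentre drawn in the reactant, and the product has none. It holds a trans double bond between C2 and C4 instead, with the cyclobutyl group and C9 on opposite sides. The four-membered ring is drawn the same on both sides, and none of its bonds changes.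

B: How high is that saddle point?

A: No structure was relaxed in a solvent: each number there rests on single points at the gas-phase geometries and is set against the gas phase; energies are electronic, at B3LYP-D3(BJ)/def2-SVP, the barrier counted from the minimum at the reactant end of the path; 0.5 kcal/mol or less counts as about the same. The calculation finds a barrier of 38.8 kcal/mol in the gas phase.

B: Acetonitrile lowers the barrier by 0.1 kcal/mol in the conductor-like model and lowers it by 0.5 kcal/mol in SMD: both count as about the same as in the gas phase.

A: Toluene leaves the barrier unchanged to the tenth of a kcal/mol in the conductor-like model and lowers it by 0.4 kcal/mol in SMD: both count as about the same as in the gas phase.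

B: Acetonitrile and toluene leave the barrier about where the other does, 0.1 kcal/mol apart, both in the conductor-like model.

A: By charge is meant the IAO charge.

B: The labelled atoms are the six chain carbons C1, C2, C3, C4, C5 and C9 as drawn: C1-C9 forms, C5-C2 breaks, C3-C5 rises to a double bond, C2-C4 rises to a double bond, C1-C3 drops to a single bond and C4-C9 drops to a single bond.

A: Signs aside, the labelled atoms bear about as much charge at the transition state as at the reactant end of the path. Take 100 steps computed alike whose labelled atoms bear about as much charge, signs aside, at the transition state: acetonitrile in the conductor-like model lowers the barrier in 48 of them, leaves it about the same in 35 and raises it in 17; this step is among the 35 with about the same barrier; in SMD acetonitrile leaves this step's barrier about the same. For steps of this kind the more reliable ωB97M-V/def2-TZVP puts the gas-phase barrier about 7 kcal/mol higher than B3LYP-D3(BJ)/def2-SVP does, which would make it about 46 kcal/mol for this step.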